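Structures before anything else. In `COc1cccc([N:3]=[N+:7]=[N-:9])c1`, N3 sits on an aryl ring, and that ring also bears a methoxy group. N7 stands between N3 and N9, with a formal plus charge on N7 and a formal minus charge on N9. In `C/[CH:2]=[CH:1]\C=O`, C1 bears the aldehyde group and C2 bears a methyl group, and C1 and C2 are joined by a double bond. The reaction as drawn is `COc1cccc([N:3]=[N+:7]=[N-:9])c1.C/[CH:2]=[CH:1]\C=O>>COc1cccc([N:3]2[N:7]=[N:9][C@@H:2](C)[C@H:1]2C=O)c1`. The step drawn here, read from left to right, is a 1,3-dipolar cycloaddition of an azide to an alkene.

Now I read the right-hand side. N3 keeps its aryl ring. C1 keeps the aldehyde group. C2 keeps the methyl group. N3-C1 forms and N9-C2 forms, so two bonds form. C1-C2 drops to a single bond, and N3-N7 drops to a single bond. The new ring holds N3, N7, N9, C2 and C1, five atoms in all. That settles the connectivity.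

Next I fix my terms. For the energies, unless something else is named, an energy here is an electronic energy at B3LYP-D3(BJ)/def2-SVP in the gas phase and a barrier is counted from the complex of the two partners. For the bonds, by bond order is meant the Wiberg bond order in the IAO basis.

Now I walk the path. Where do N3-C1 and N9-C2 stand near the start of the computed stretch? Once 3% of the stretch of the path in which the bonds change lies behind, the electronic energy at B3LYP-D3(BJ)/def2-SVP in the gas phase has come to 9.3 kcal/mol above the complex of the two partners; N3-C1 measures 2.56 Å (bond order 0.05), N9-C2 measures 2.54 Å (0.07).

Where does the transition state lie? The transition state comes at 45% of the stretch of the path in which the bonds change.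

How high does it stand? I note a barrier that comes to 19.7 kcal/mol above the complex of the two partners, in electronic energy at B3LYP-D3(BJ)/def2-SVP in the gas phase. Beside it I write a barrier that comes to 23.9 kcal/mol above the complex of the two partners, in electronic energy at ωB97M-V/def2-TZVP//B3LYP-D3(BJ)/def2-SVP in the gas phase.

How far have the two forming bonds come at that point? The two forming bonds have made 38% of their change in bond order at the transition state, on average: by that measure (under 40% early, over 60% late) it is early; where it lies on the way, in per cent of the stretch, is another measure.

I also want the shape there. At the transition state the reacting atoms form a ring of five atoms, and the carbonyl group on C1 is s-trans. The path runs in one stage.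

I return to N3-C1 and N9-C2 on the computed path: once 97% of the stretch of the path in which the bonds change lies behind, the electronic energy at B3LYP-D3(BJ)/def2-SVP in the gas phase has come to 4.6 kcal/mol below the complex of the two partners; N3-C1 measures 1.61 Å (bond order 0.86), N9-C2 measures 1.50 Å (0.96).

The path goes on beyond the point at 97% of that stretch: the energy there is still 12.9 kcal/mol above the minimum at the product end of the path. For the whole step the calculation gives a reaction energy that comes to -17.5 kcal/mol between the minima at the two ends of the path, in electronic energy at B3LYP-D3(BJ)/def2-SVP in the gas phase.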